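Two bonds have to form in `C1C[N+:9]([O-:1])=[CH:8]C1.C[N:3]=[CH2:4]>>C[N:3]1[O:1][N:9]2CCC[C@H:8]2[CH2:4]1`: C8-C4 and O1-N3. C8-N9 drops to a single bond, and C4-N3 drops to a single bond. The step drawn here, read from left to right, is a 1,3-dipolar cycloaddition of a nitrone to an imine. This way round is computed here as a rival to the other one; whether partners of these two kinds take it in an experiment is not said here.

What sits on these atoms? Partner A is `[O-:1][N+:9]1=[CH:8]CCC1`, which bears O1, C8 and N9, and partner B is `[CH2:4]=[N:3]C`, which bears N3 and C4. In partner A, N9 carries the formal positive charge and O1 the formal negative one, and C8 bears one hydrogen and belongs, with N9, to a five-membered ring. In partner B, N3 bears a methyl group and C4 is a methylene end. Closing both new bonds gives a new five-membered ring of N3, O1, N9, C8 and C4.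

A sceptic has several things to settle here. Does an intermediate lie between the making of the two bonds? If none does, do they still grow evenly? Which partner gives up electrons, and what does it cost to bend each one into shape?

Take the path itself. Along the path the bonds change in one stage. This transition state is endo: the methyl group on N3 points to the side of N9. Its geometry comes next: the optimised structure has 1.85 Å for C8-C4 and 2.19 Å for O1-N3 at the transition state. For scale, the path closes with C8-C4 at 1.56 Å at the product end of the path and O1-N3 at 1.45 Å.

Lengths alone leave the progress of each bond open, and bond orders are needed. By bond order is meant the Wiberg bond order in the IAO basis, by charge the IAO charge, at B3LYP-D3(BJ)/def2-SVP. At the saddle point, the bond order of C8-C4 at the transition state, 0.60, is larger than that of O1-N3, 0.34. Measured against the whole path, C8-C4 has made 63% of its change in bond order at the transition state, and O1-N3 has made 37% of its change in bond order. Along the path C8-C4 changes before O1-N3. The two forming bonds have made 50% of their change in bond order on average at the transition state, and the saddle point is central. What of the bonds that lose order? The same structure has C8-N9 with a bond order of 1.19 at the transition state, C4-N3 with a bond order of 1.41 and O1-N9 with a bond order of 1.31.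

Which way has charge moved? Partner A has given up 0.11 e of charge at the transition state, and partner B has taken up 0.11 e of charge at the transition state. The atom to check is O1, which carries a charge of -0.52 e on O1 at the reactant end of the path and then a charge of -0.36 e on O1 at the transition state.

Only now do energies have a place. The level is ωB97M-V/def2-TZVP//B3LYP-D3(BJ)/def2-SVP in the gas phase and the energies are given in enthalpy, unless something else is named; a barrier is counted from the complex of the two partners. What does the bending cost? In the calculation, the electronic distortion energy of partner B at B3LYP-D3(BJ)/def2-SVP in the gas phase, 17.0 kcal/mol, is smaller than that of partner A, 20.0 kcal/mol. Set against these costs stands an electronic interaction energy of -18.3 kcal/mol between the two distorted partners at the transition state at B3LYP-D3(BJ)/def2-SVP in the gas phase.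

How high is the step, then? The calculation gives a barrier of 31.4 kcal/mol in enthalpy above the complex of the two partners at ωB97M-V/def2-TZVP//B3LYP-D3(BJ)/def2-SVP in the gas phase. And where does the step end? The computed path arrives at a 9.1 kcal/mol reaction energy in enthalpy between the minima at the two ends of the path at ωB97M-V/def2-TZVP//B3LYP-D3(BJ)/def2-SVP in the gas phase.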